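What can be read off before anything is computed? Start with the two molecules as drawn, `c1ccc([N-:9][N+:3]#[CH:4])cc1` and `C[C:8]#[CH:5]`. In the phenyl-bearing molecule the chain runs N9, N3, C4: N9 carries the phenyl group and a formal negative charge, N3 carries a formal positive charge, and C4 at the other end carries a single hydrogen. In the alkyne, C8 carries the methyl group and C5 carries a hydrogen. So the two ends of the chain look nothing alike, and the two ends of the triple bond look nothing alike either. What has to be known, then, is which end meets which. Two bonds must form, closing a ring of five atoms: N9, N3, C4, C5 and C8. There are exactly two ways to do it. One way forms C4-C8 and N9-C5 and gives `C[c:8]1[cH:4][n:3][n:9](-c2ccccc2)[cH:5]1`, with the methyl-bearing C8 bonded to two ring carbons; this is the substituted carbon at carbon path. The other way forms C4-C5 and N9-C8 and gives `C[c:8]1[cH:5][cH:4][n:3][n:9]1-c1ccccc1`, with the methyl-bearing C8 bonded directly to the phenyl-bearing N9; this is the substituted carbon at nitrogen path.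

What might one expect from these structures? The forecaster reasoned that C4 would be the nucleophilic end of the chain and that N9 would be the less reactive end. It reasoned that C5 would be the alkyne carbon that a nucleophilic end would prefer to attack. The forecaster thought that pairing C4 with C5 would give the best orbital match. The forecaster expected that the methyl group beside the phenyl-bearing N9 would cost something, since the phenyl ring would have to twist away. The forecaster judged that the orbital match would outweigh that cost and that the substituted carbon at nitrogen path would have the lower barrier. It expected that the cost would trim the gap between the two paths.

Unless something else is named, an energy here is an electronic energy at ωB97M-V/def2-TZVP on geometries from B3LYP-D3(BJ)/def2-SVP in the gas phase and a barrier is counted from the separated molecules. On the ordering of the paths, the blind forecast that the substituted carbon at nitrogen path would have the lower barrier holds: the barrier in electronic energy above the separated molecules at ωB97M-V/def2-TZVP//B3LYP-D3(BJ)/def2-SVP in the gas phase on the substituted carbon at nitrogen path, 8.7 kcal/mol, is lower than that on the substituted carbon at carbon path, 10.7 kcal/mol. The blind forecast of 2.0 kcal/mol for the gap by which the substituted carbon at nitrogen path would lie below the other, both barriers taken in electronic energy above the separated molecules at ωB97M-V/def2-TZVP//B3LYP-D3(BJ)/def2-SVP in the gas phase, came out exactly right, which counts as a hit.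

What does the calculation make of the pair as rivals? The substituted carbon at nitrogen path is favoured over the substituted carbon at carbon path, of the paths computed, and the barrier in electronic energy above the separated molecules at ωB97M-V/def2-TZVP//B3LYP-D3(BJ)/def2-SVP in the gas phase of the substituted carbon at carbon path lies 2.0 kcal/mol above that of the substituted carbon at nitrogen path. Do the products already differ? Set the two reaction energies side by side: the reaction energy in electronic energy between the separate, relaxed molecules of the two sides at ωB97M-V/def2-TZVP//B3LYP-D3(BJ)/def2-SVP in the gas phase on the substituted carbon at nitrogen path, -108.7 kcal/mol, and that on the substituted carbon at carbon path, -107.8 kcal/mol, are about the same.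

Next come the transition states, where the reacting atoms form a ring of five atoms on both paths. The measures for bonds and charges need fixing at this point: bond orders are Wiberg bond orders in the IAO basis and charges are IAO charges, at B3LYP-D3(BJ)/def2-SVP. Where do the saddle points stand along their paths? The transition state is early in both paths. What else do they share? The two paths are about the same in the mean share of their change in bond order that the two forming bonds have made and the charge on C4, all at the transition state.

Where, then, do they part? One place is the evenness of the two forming bonds: the synchronicity at the transition state of the substituted carbon at carbon path, 0.88, is larger than that at the transition state of the substituted carbon at nitrogen path, 0.76. Bond by bond, at the transition state of the substituted carbon at carbon path, C4-C8 and N9-C5 are about equally far along. A second place is the charge on the atoms that meet. The calculation has -0.19 e on N9 at the transition state of the substituted carbon at carbon path, -0.04 e on C8 and -0.22 e on C5. Its rival has -0.21 e on N9 at the transition state of the substituted carbon at nitrogen path, -0.25 e on C5 and 0.00 e on C8.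

One last question: what do the energies at the geometry's method say? The barrier in electronic energy above the separated molecules at B3LYP-D3(BJ)/def2-SVP in the gas phase on the substituted carbon at carbon path, 7.3 kcal/mol, is higher than that on the substituted carbon at nitrogen path, 5.0 kcal/mol.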